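The question is which bonds change between the labelled atoms in the step `C=[CH:1][NH:5][C:4](N)=[O:3]>>[H]/[N:5]=[C:4](\N)[O:3][CH:1]=C`, and how far and which way its barrier is corrected. As drawn, a vinyl group sits on N5 through C1, and N5 stands next to the carbonyl carbon C4, which carries O3 and an unlabelled amino group. Sorted by what happens to the bonds, this step stands with steps that start from one molecule, from two public data sets, recomputed at one level, in which likewise a carbon-oxygen bond forms, a carbon-nitrogen bond breaks, a carbon-nitrogen single bond becomes a double bond and a carbon-oxygen double bond becomes a single bond. In the steps of one class the same bonds change and the same ones share an atom; the members have at most 10 non-hydrogen atoms. The reactant is vinylurea, a urea with the vinyl group on one of its two nitrogens. C1 is the inner carbon of that vinyl group: it bears one hydrogen and is double-bonded to a methylene end. N5 bears one hydrogen. O3 is bonded to C4 alone, by the drawn double bond. C1-N5 breaks and C1-O3 forms in the same step. C4-N5 rises to a double bond and C4-O3 drops to a single bond. At the saddle point C1, N5, C4 and O3 form a ring of four atoms. The product is an isourea: O3 now bears the vinyl group and links it to C4, and N5 bears its hydrogen and the new double bond to C4. One level throughout, B3LYP-D3(BJ)/def2-SVP, gas phase, geometries and harmonic frequencies included; in this class one molecule passes through the saddle point; each barrier is taken from the minimum at the reactant end of the path. Zero-point energy is what a molecule's vibrations keep at absolute zero; a barrier takes in its change from starting point to saddle point. This step's barrier is 69.2 kcal/mol in electronic energy and 66.5 kcal/mol with zero-point energy: a correction of -2.7 kcal/mol. -2.5 kcal/mol is the median correction over 111 of the class's steps, and -2.8 kcal/mol to -1.6 kcal/mol holds four in five of them; the step told here lies inside that range. To estimate a further step of this class, take 2.5 kcal/mol off its electronic barrier and expect to be within 0.9 kcal/mol, as for at least four in five counted steps. The rule's answer for this step is 66.7 kcal/mol, the calculated barrier 66.5 kcal/mol; they part by 0.2 kcal/mol: inside the margin.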